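`O=c1o[cH:6][cH:5][cH:2][c:9]1C(F)(F)F.OC[C:1]#[CH:3]>>O=C1O[C@H:6]2[CH:5]=[CH:2][C@:9]1(C(F)(F)F)[CH:3]=[C:1]2CO`

`C[c:9]1c(=O)o[cH:6][cH:5][cH:2]1.OC[C:1]#[CH:3]>>C[C@@:9]12C(=O)O[C@@H:6]([CH:5]=[CH:2]1)[C:1](CO)=[CH:3]2`

Each of the two reactions drawn here, read from left to right, is a Diels-Alder reaction of a 2-pyrone with an alkyne.

The single change between the two reactions is the group on C9: the trifluoromethyl member carries a trifluoromethyl group there, the methyl member a methyl group. The rest of the two drawings is shared. Each pyrone is a six-membered ring of five carbon atoms and one oxygen atom, with a carbonyl group on the carbon beside that oxygen. From the ring oxygen the ring runs through C6, C5 and C2 to C9, and C9 is bonded back to the carbonyl carbon. The partner in both members is propargyl alcohol: its triple bond joins C1, which bears the hydroxymethyl group, to C3, which bears a hydrogen. In both members two bonds form, C9-C3 and C6-C1, and no bond breaks. Within the ring, C2-C5 rises to a double bond, C9-C2 drops to a single bond, and C5-C6 drops to a single bond. C3-C1 is a double bond in the product. The varied group stands directly on a reacting atom: C9 gains a bond to C3 and ends with four carbon neighbours. Each product is a bicyclic lactone with C9 and C6 as bridgeheads, joined by three bridges of two atoms each: C2-C5, C3-C1, and the carbonyl carbon with the ring oxygen.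

The zero of both barriers is the separated molecules; the barriers are given in electronic energy, all of them at B3LYP-D3(BJ)/def2-SVP; no structure is optimised anew in the solvent model: the geometries are the gas-phase ones; two barriers that lie 1.0 kcal/mol or less apart count as too close to call.

In the gas phase one finds a barrier of 15.0 kcal/mol for the trifluoromethyl member and of 17.9 kcal/mol for the methyl member, a gap of 2.9 kcal/mol with the trifluoromethyl member as the lower.

The trifluoromethyl member's barrier stands at 17.1 kcal/mol and the methyl member's at 18.5 kcal/mol in a conductor-like polarizable continuum model of acetonitrile; the gap is 1.4 kcal/mol, and the lower barrier is the trifluoromethyl member's.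

Between the gas phase and the conductor-like model of acetonitrile the two barriers move by +2.1 kcal/mol (the trifluoromethyl member) and +0.6 kcal/mol (the methyl member); the gap between the two, counted as the methyl member's barrier less the trifluoromethyl member's, changes from +2.9 kcal/mol to +1.4 kcal/mol, by 1.5 kcal/mol.

With 533 pairs of 315 reactions of this class counted, the sizes of the moves have these medians: 1.2 kcal/mol for a barrier, 0.5 kcal/mol for a gap; for eight of ten gaps the move is 0.9 kcal/mol or less; among the 344 pairs with a called gap in the gas phase the order is the same in the conductor-like model of acetonitrile for 308, the other way round for none and too close to call for 36; this pair is among those counted.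

If a further pair of this class is in question, the gap in the conductor-like model of acetonitrile is usually found within 0.9 kcal/mol of the gap in the gas phase; the barriers themselves move at least twice as far: 1.2 kcal/mol in the median against 0.5 kcal/mol; these numbers leave aside how near the continuum model comes to the truth.

With 1.5 kcal/mol, the move of this pair's gap lies beyond the allowance of 0.9 kcal/mol; and the order stands: the lower barrier is the trifluoromethyl member's in the gas phase and in the conductor-like model of acetonitrile.

How often such an estimate holds was counted on some computed cases of the class; for further cases it may hold less often.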